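`C[C:3](=[O:9])[C@H:2](C1CCCC1)[SiH3:5]`

One group changes between these two reactions: the substituent on C2 is a cyclopentyl ring in one member and a 4-pyridyl ring in the other. The cyclopentyl ring is a saturated ring of five carbons; the 4-pyridyl ring has six atoms, one of them nitrogen, and is joined through the carbon across from that nitrogen. Everything else stays put: a methyl group and O9 on the carbonyl carbon C3, and a silyl group with Si5 on C2.

The cyclopentyl member is drawn as `C[C:3](=[O:9])[C@H:2](C1CCCC1)[SiH3:5]>>C/[C:3]([O:9][SiH3:5])=[CH:2]\C1CCCC1`, and the 4-pyridyl member as `C[C:3](=[O:9])[C@@H:2](c1ccncc1)[SiH3:5]>>C/[C:3]([O:9][SiH3:5])=[CH:2]\c1ccncc1`.

Reading the drawings: silicon starts on carbon and ends on oxygen. Si5-O9 forms and Si5-C2 breaks in the same step. C2-C3 rises to a double bond and C3-O9 drops to a single bond. The varied group stands directly on a reacting atom: C2 holds the bond to silicon that breaks. Neither ring makes or breaks a bond of its own.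

Open questions for these notes. What does swapping the group do to the barrier? How long are the two bonds at silicon in each transition state, and how far has each come? Where does each step end?

On to the energies: the level is ωB97M-V/def2-TZVP//B3LYP-D3(BJ)/def2-SVP in the gas phase and the energies are given in electronic energy, unless something else is named; a barrier is counted from the reactant at its lowest located minimum. For the swap itself, from the 4-pyridyl member to the cyclopentyl member the barrier in electronic energy above the reactant at its lowest located minimum at ωB97M-V/def2-TZVP//B3LYP-D3(BJ)/def2-SVP in the gas phase goes up by 2.9 kcal/mol, from 23.7 kcal/mol to 26.6 kcal/mol.

Now each transition state, one bond at a time. Bond orders are Wiberg bond orders in the IAO basis, at B3LYP-D3(BJ)/def2-SVP. The varied group stands on C2. The bond to ask about is Si5-C2, and then Si5-O9, at the other end of the shift. What are their lengths, how much of the change in bond order has been made, and how evenly is it shared? Setting the two optimised structures side by side, the two members are about the same in the Si5-O9 distance, the Si5-C2 distance, the mean share of their change in bond order that the two forming and breaking bonds have made and the synchronicity, all at the transition state. Looking at the balance between the two bonds, at the transition state of the 4-pyridyl member, Si5-C2 and Si5-O9 are about equally far along.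

Where between reactant and product does the saddle point stand? In the calculation, the transition state is central in both members.

Then the end of the step, where the drawn product has silicon on O9 and the varied group on a carbon of the new double bond. For the two sides of the reaction, the reaction energy in electronic energy between the separate, relaxed molecules of the two sides at ωB97M-V/def2-TZVP//B3LYP-D3(BJ)/def2-SVP in the gas phase for the 4-pyridyl member, -9.7 kcal/mol, is lower than that for the cyclopentyl member, -7.8 kcal/mol.

Last item for later: how much the barrier gap hangs on the level. The barrier in electronic energy above the reactant at its lowest located minimum at B3LYP-D3(BJ)/def2-SVP in the gas phase for the cyclopentyl member, 30.2 kcal/mol, is higher than that for the 4-pyridyl member, 26.4 kcal/mol.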